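`[BH3-:7][NH3+:5].c1ccc(/[N:1]=[CH:4]/C2CC2)cc1>>[BH2:7][NH2:5].c1ccc([NH:1][CH2:4]C2CC2)cc1`

`[BH3-:7][NH3+:5].COC/[CH:4]=[N:1]/c1ccccc1>>[BH2:7][NH2:5].COC[CH2:4][NH:1]c1ccccc1`

The two reactions shown share their class: either one, taken from left to right as drawn, is a transfer of two hydrogens from an amine borane to an imine.

A single group separates the two reactions: the substituent on C4, a cyclopropyl group in the cyclopropyl member and a methoxymethyl group in the methoxymethyl member. The left-hand side of the cyclopropyl member holds the amine borane `[BH3-:7][NH3+:5]` and the imine `[CH:4](=[N:1]\c1ccccc1)/C1CC1`; that of the methoxymethyl member holds the same amine borane and the imine `COC/[CH:4]=[N:1]/c1ccccc1`. In each imine, N1 carries the phenyl ring and C4 carries one hydrogen besides the varied group. The right-hand side of the cyclopropyl member holds `[BH2:7][NH2:5]` and the amine `c1ccc([NH:1][CH2:4]C2CC2)cc1`; that of the methoxymethyl member holds the same boron-nitrogen molecule and the amine `COC[CH2:4][NH:1]c1ccccc1`. In both members the right-hand side has the new bonds H5-N1 and H7-C4, and H5-N5 and B7-H7 are gone. C4-N1 drops to a single bond. The varied group stands on C4, an atom whose bonds change, on both sides of each reaction. In the cyclopropyl member a ring carbon is the atom bonded to C4. In the methoxymethyl member a methylene carbon is bonded to C4, and the oxygen stands one atom further off, with its methyl group beyond it.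

The reaction energies compared are electronic ones, for the gas phase; the four numbers rest on the structures optimised at B3LYP-D3(BJ)/def2-SVP; two reaction energies within 1.0 kcal/mol of each other are too close to call; otherwise the more negative one is named as the lower; for both members the reaction energy is taken between the separate, relaxed molecules of the two sides, right-hand side less left-hand side. The cyclopropyl member has a reaction energy of -28.4 kcal/mol at B3LYP/def2-SVP, the methoxymethyl member one of -33.0 kcal/mol; the two differ by 4.6 kcal/mol, with the methoxymethyl member the lower. At B3LYP-D3(BJ)/def2-SVP, -28.6 kcal/mol is computed as the reaction energy of the cyclopropyl member, -33.8 kcal/mol as that of the methoxymethyl member; the methoxymethyl member's reaction energy is the lower of the two, by 5.2 kcal/mol. The difference, the methoxymethyl member's reaction energy less the cyclopropyl member's, is itself a reaction energy: that of a formal exchange, the methoxymethyl member's reaction run forwards and the cyclopropyl member's run backwards. The cyclopropyl member's reaction energy shifts by -0.2 kcal/mol between B3LYP/def2-SVP and B3LYP-D3(BJ)/def2-SVP; the methoxymethyl member's shifts by -0.8 kcal/mol; the difference was -4.6 kcal/mol and becomes -5.2 kcal/mol: a change of 0.6 kcal/mol. The count for this class covers 152 pairs built from 126 reactions: a pair's difference changes by a median of 0.2 kcal/mol, against 0.3 kcal/mol for a reaction energy alone, both as sizes; in eight pairs out of ten the change is 0.7 kcal/mol or less; 98 pairs can be ranked at B3LYP/def2-SVP, and at B3LYP-D3(BJ)/def2-SVP the ranking is unchanged in 90, reversed in none and lost, as too close, in 8; the pairs counted for the class include this pair. If a pair is a new one of this class, take the difference at B3LYP-D3(BJ)/def2-SVP to be its value at B3LYP/def2-SVP: within 0.7 kcal/mol of that value eight times out of ten; the lower member stays the lower in 90 of 98 pairs that can be ranked; for a single reaction energy the median shift is 0.3 kcal/mol: above a difference's 0.2 kcal/mol, yet under twice that; what is measured is the change of level, not the error of either level. Carried over unchanged, this pair's difference would be off by 0.6 kcal/mol, within the 0.7 kcal/mol allowed; at B3LYP/def2-SVP as at B3LYP-D3(BJ)/def2-SVP, the lower reaction energy belongs to the methoxymethyl member.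

How often such an estimate holds was counted on some computed cases of the class; for further cases it may hold less often.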